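`COC[N:9]=[N+:5]=[N-:4].FC(F)(F)C[C:2]#[CH:3]>>COC[n:9]1[n:5][n:4][c:2](CC(F)(F)F)[cH:3]1`

`COC[N:9]=[N+:5]=[N-:4].COC(=O)OC[C:2]#[CH:3]>>COC[n:9]1[n:5][n:4][c:2](COC(=O)OC)[cH:3]1`

Taken from left to right as drawn, the one reaction is a 1,3-dipolar cycloaddition of an azide to an alkyne and so is the other.

The single change between the two structures is one group: the trifluoromethyl member carries a trifluoromethyl group where the methoxycarbonyloxy member carries a methoxycarbonyloxy group. On the left-hand side of each reaction stand two molecules: methoxymethyl azide, with its chain of N9, N5 and N4, and a terminal alkyne, whose triple bond C3-C2 has a hydrogen on C3 and a methylene carbon on C2. On the right-hand side stands one molecule, with a five-membered ring of N9, N5, N4, C2 and C3. In both members, N9-C3 and N4-C2 form, and these two new bonds close the ring. No bond between two atoms is gone in the drawing: C3-C2, triple on the left-hand side, is a ring bond on the right-hand side, and so is N5-N4, the end link of the azide chain. The changed group sits on the methylene carbon bonded to C2. It stands on no atom whose bonds change and next to none: it is one atom further off, with the methylene carbon between it and C2. The trifluoromethyl group is attached there through its carbon, the methoxycarbonyloxy group through an oxygen atom. On the right-hand side the group has this same place, with C2 now a ring atom.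

Either member's reaction energy is a difference between the separate, relaxed molecules of the two sides: right-hand side less left-hand side; what is compared throughout is the reaction energy at B3LYP-D3(BJ)/def2-SVP in the gas phase; the structures of reactants and products were optimised once, at B3LYP-D3(BJ)/def2-SVP, and their harmonic frequencies come from that level too; lower means more negative or less positive, and a lower member is named only where the two differ by more than 1.0 kcal/mol; in the free energies the temperature is 298.15 K and each molecule is an ideal gas at 1 atm; a product that is one molecule has less free motion than the two reactants had, and only the free energy counts that loss of entropy.

For the reaction energy in electronic energy the calculation returns -77.1 kcal/mol for the trifluoromethyl member and -79.0 kcal/mol for the methoxycarbonyloxy member: a difference of 1.9 kcal/mol, and the methoxycarbonyloxy member lies lower.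

In free energy, -59.0 kcal/mol is computed as the reaction energy of the trifluoromethyl member, -60.3 kcal/mol as that of the methoxycarbonyloxy member; the difference comes to 1.3 kcal/mol, and the lower value belongs to the methoxycarbonyloxy member.

The methoxycarbonyloxy member's reaction energy less the trifluoromethyl member's equals the energy of an exchange on paper, in which the methoxycarbonyloxy member's reaction runs forwards and the trifluoromethyl member's backwards.

Between electronic energy and free energy the shifts in reaction energy are +18.1 kcal/mol for the trifluoromethyl member, +18.7 kcal/mol for the methoxycarbonyloxy member; the difference between the two changes by 0.6 kcal/mol, from -1.9 kcal/mol to -1.3 kcal/mol.

In this class, where 420 pairs of 327 reactions are counted, signs aside, the median is 18.2 kcal/mol for a reaction energy's shift and 0.4 kcal/mol for a difference's change, and 0.8 kcal/mol bounds the change in eight pairs out of ten; for the 264 pairs that can be ranked in electronic energy, the ranking in free energy is the same in 225, reversed in none and too close to call in 39; this pair is part of that count.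

For a pair of the class that was not counted, the difference in electronic energy serves as the estimate in free energy, to within 0.8 kcal/mol eight times out of ten; of the 264 ranked pairs the ranking survives in 225; single reaction energies are shifted at least twice as much, 18.2 kcal/mol against 0.4 kcal/mol in the median; whether the harmonic treatment is right in itself, these counts do not say.

The rule, applied to this pair, misses by 0.6 kcal/mol, within the 0.8 kcal/mol allowed; and the methoxycarbonyloxy member keeps the lower reaction energy from electronic energy to free energy.

How often such an estimate holds was counted on some computed cases of the class; for further cases it may hold less often.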